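Which bonds change, and between which named atoms, in the reaction `C=[C:6](C)[C:2](C)=O.N[CH:4]=O>>C[C:2](=O)[C:4](N)=O.C=[CH:6]C`?

In the ketone `C=[C:6](C)[C:2](C)=O`, the carbonyl carbon C2 bears a methyl group and is bonded to C6, an alkene carbon that bears a methyl group and is double-bonded to a methylene end. In formamide, `N[CH:4]=O`, the carbonyl carbon C4 bears an amino group and H4. In this step a carbon-carbon bond forms, a carbon-hydrogen bond forms, a carbon-carbon bond breaks and a carbon-hydrogen bond breaks; the steps of its class, steps that start from two molecules, taken from a public data set and computed anew, all share this pattern of bonds between the same elements. The sorting looks at the changing bonds and at which of them share an atom, at nothing beyond in the molecules; the members hold up to 10 non-hydrogen atoms.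

H4 is the one hydrogen on C4, and as drawn neither C2 nor C6 bears a hydrogen. The ketone loses the bond between its carbonyl carbon and its alkene carbon: C2-C6 breaks. Formamide loses the hydrogen on its carbonyl carbon: C4-H4 breaks. Across the two molecules, C6-H4 forms and C2-C4 forms. At the saddle point the reacting atoms make a ring of four atoms, running C2, C4, H4, C6 and back to C2. The new C2-C4 bond joins the two carbonyl carbons in the keto amide `C[C:2](=O)[C:4](N)=O`. In propene, `C=[CH:6]C`, C6 bears the former H4 where the ketone had C2.

In this class two molecules meet at the saddle point; its barriers here are measured from the separated molecules, at B3LYP-D3(BJ)/def2-SVP, gas phase, on that level's own geometries and harmonic frequencies. At absolute zero the vibrations still hold energy, the zero-point energy; its change up to the saddle point corrects the electronic barrier. This step's barrier goes from 71.4 kcal/mol in electronic energy to 69.9 kcal/mol with zero-point energy: by -1.5 kcal/mol. In the 85 steps counted for this class the median correction is -1.5 kcal/mol, four in five from -2.5 kcal/mol to -0.6 kcal/mol; this step's correction lies inside that range. On a further step of the class take 1.5 kcal/mol off the electronic barrier and keep a margin of 1.0 kcal/mol: that held in at least four of five counted steps. Here: 71.4 kcal/mol less 1.5 kcal/mol leaves 69.9 kcal/mol, against 69.9 kcal/mol computed: 0.0 kcal/mol apart, inside the margin.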